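In the reaction `C[C@@:8]12[C@H](C(=O)C(F)(F)F)C[C@@H:2]([N:4]=[N:7]1)[N:3]=[N:6]2>>C[C:8]1=[N:7][N:4]=[CH:2]C[C@H]1C(=O)C(F)(F)F.[N:3]#[N:6]`, a methyl group sits on C8, a hydrogen sits on C2, and the carbon next to C8 carries a trifluoroacetyl group. A methylene group links that acylated carbon to C2. The reactant is thus a bicyclic cage with C8 and C2 as bridgeheads, joined by three bridges of two atoms each: N7 and N4, N6 and N3, and the acylated carbon with the methylene carbon. Each nitrogen bridge holds a nitrogen-nitrogen double bond, and any two bridges close a six-membered ring through the bridgeheads.

Set against the product side, the drawing shows which bridge leaves: N3 and N6 depart as dinitrogen, and the other nitrogen pair stays in the ring. C8-N6 breaks and N3-C2 breaks in the same step, so two bonds are lost and none is newly formed. N6-N3 rises to a triple bond. On the side that remains, C8-N7 rises to a double bond, C2-N4 rises to a double bond, and N4-N7 drops to a single bond. The product ring has six atoms: C8, N7, N4, C2, the methylene carbon and the carbon bearing the trifluoroacetyl group. The methyl group stays on C8, the hydrogen stays on C2, and no bond within the trifluoroacetyl group changes. The two breaking bonds end at unlike carbons: C8 carries the methyl group and has the acylated carbon beside it, whereas C2 carries a hydrogen and has the methylene group beside it.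

How high is the barrier to this extrusion? No structure was relaxed in a solvent: each number there rests on single points at the gas-phase geometries and is set against the gas phase; energies are electronic, at B3LYP-D3(BJ)/def2-SVP, the barrier counted from the minimum at the reactant end of the path; 0.5 kcal/mol or less counts as about the same. For the extrusion of dinitrogen the calculation gives a barrier of 9.3 kcal/mol in the gas phase. In the conductor-like model acetonitrile raises the barrier by 0.2 kcal/mol and toluene raises it by 0.1 kcal/mol: both count as about the same as in the gas phase. In SMD acetonitrile raises the barrier by 0.5 kcal/mol and toluene raises it by 0.2 kcal/mol: both count as about the same as in the gas phase. For each solvent the two continuum models, the conductor-like one and SMD, give barriers within 0.5 kcal/mol of each other. By charge is meant the IAO charge. The labelled atoms are the bridgehead carbons C2 and C8 and the four nitrogens N3, N4, N6 and N7, and the bonds that change at them are C8-N6 and N3-C2, which break, C8-N7 and C2-N4, which rise to double bonds, N6-N3, which rises to a triple bond, and N4-N7, which drops to a single bond. Signs aside, the labelled atoms bear about as much charge at the transition state as at the reactant end of the path. Of every 100 steps computed alike whose labelled atoms bear about as much charge, signs aside, at the transition state, acetonitrile in the conductor-like model lowers the barrier in 51, leaves it about the same in 33 and raises it in 16: this step is one of the 33 with about the same barrier; in SMD acetonitrile leaves this step's barrier about the same.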